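Let us start with what is drawn. In `C/[CH:7]=[C:9](/N)[C:8](=[O:6])[OH:2]` the carboxylic acid carbon C8 carries the carbonyl oxygen O6 and the hydroxyl oxygen O2, and it is attached to C9. C9 bears the amino group and is joined by a double bond to C7, which carries a methyl group and one hydrogen. In the product `C[C@@H:7]([OH:2])[C:9](N)=[C:8]=[O:6]` the hydroxyl group sits on C7, and C8 keeps only O6.

So we can read off what has to happen. The bond C8-O2 breaks and the bond C7-O2 forms, which moves the hydroxyl group from one end of the three-carbon chain to the other. The bond C9-C7 drops to a single bond, and C8-C9 rises to a double bond. At the saddle point the reacting atoms O2, C8, C9 and C7 form a ring of four atoms. The saddle point and the minima on both sides of it are optimised at B3LYP-D3(BJ)/def2-SVP; every other level is a single point on those geometries.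

Now we need a convention before we talk about heights: energies are given in electronic energy at B3LYP-D3(BJ)/def2-SVP in the gas phase, unless something else is named, and a barrier is counted from the minimum at the reactant end of the path.

Two questions stay open on the board. How high is this climb? And how does the number respond when we change the level?

We take the shifts before the heights. Going to the level that has no added correction term, the calculation gives this much: set against B3LYP-D3(BJ)/def2-SVP, B3LYP/def2-SVP//B3LYP-D3(BJ)/def2-SVP moves the barrier, counted from the minimum at the reactant end of the path, by 0.1 kcal/mol, which counts as about the same, both in electronic energy in the gas phase. Going on to the next level in our order, we find that set against B3LYP-D3(BJ)/def2-SVP, ωB97M-V/def2-TZVP//B3LYP-D3(BJ)/def2-SVP moves the barrier, counted from the minimum at the reactant end of the path, by 0.4 kcal/mol, which counts as about the same, both in electronic energy in the gas phase.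

With the shifts on the board, we write the heights beside them, where the calculation gives that the barrier in electronic energy above the minimum at the reactant end of the path in the gas phase, always with the saddle point and the minima on both sides as optimised at B3LYP-D3(BJ)/def2-SVP, comes to 73.9 kcal/mol at B3LYP-D3(BJ)/def2-SVP, 74.0 kcal/mol at B3LYP/def2-SVP and 73.5 kcal/mol at ωB97M-V/def2-TZVP.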